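Start with what sits on the reacting atoms in `CC(=O)[N-:3]/[N+:7](C)=[N:8]/C.COC[CH:2]=[CH2:9]>>COC[C@@H:2]1[N:3](C(C)=O)[N:7](C)[N:8](C)[CH2:9]1`. The step drawn here, read from left to right, is a 1,3-dipolar cycloaddition of an azimine to an alkene. The azimine is a chain of three nitrogens. N3, one terminus, has the formal negative charge and carries the acetyl group. N7, the middle nitrogen, has the formal positive charge and a methyl group. N8, the other terminus, carries a methyl group and is drawn double-bonded to N7. On the alkene, C2 bears the methoxymethyl group and one hydrogen, and C9 is a bare methylene end. Two bonds form: N8-C9 joins the methyl-bearing terminus to the methylene end, and N3-C2 joins the acetyl-bearing terminus to the substituted alkene carbon. N8-N7 drops to a single bond, and C9-C2 drops to a single bond. The product is a ring of five atoms with no formal charges, and C2 is drawn as a stereocentre. At the saddle point the reacting atoms form a ring of five atoms, and with methoxymethyl as the reference group the shape is exo. Each barrier stands above the separated molecules; the structures are the gas-phase ones throughout, and a solvent model is laid on them in single-point calculations; the level is B3LYP-D3(BJ)/def2-SVP throughout, and the kind of energy is electronic. For this step a barrier of 5.6 kcal/mol in the gas phase stands beside one of 7.8 kcal/mol in a conductor-like polarizable continuum model of toluene, a shift of +2.2 kcal/mol with the change of medium. With 203 steps of this class counted, the shifts centre on a median of +2.3 kcal/mol, with eight of ten inside +1.0 kcal/mol to +3.5 kcal/mol; this step, itself counted, lies within that span. For a further step that belongs to this class, the class's rule gives that step's barrier in the conductor-like model of toluene as the one in the gas phase plus 2.3 kcal/mol; the margin on that is 1.3 kcal/mol, the span's greatest distance from the median; the margin speaks of the shift alone and leaves open whether the continuum model is right; more than half of the median shift is margin here (1.3 kcal/mol of 2.3 kcal/mol): the direction carries to a further step, the size much less so. Carried out on this step, the rule gives 5.6 kcal/mol plus 2.3 kcal/mol, that is 7.9 kcal/mol; the calculation in the conductor-like model of toluene gives 7.8 kcal/mol; the two lie 0.1 kcal/mol apart, inside the margin; had nothing been added, 2.2 kcal/mol would lie between the two. On the same geometries the more reliable ωB97M-V/def2-TZVP gives this step a gas-phase barrier of 13.5 kcal/mol.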